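`C[CH:5]=O.[H]/[N:3]=[N:8]\C=C`

Which bonds have to change? C5-N3 forms, H5-N8 forms, C5-H5 breaks, and N8-N3 drops to a single bond. The two molecules are `C[CH:5]=O`, which carries H5 on its carbonyl carbon C5, and `[H]/[N:3]=[N:8]\C=C`, in which a double bond joins N3 to N8 and N8 bears the vinyl group. In the product, `C=C[NH:8][NH:3][C:5](C)=O`, the former H5 stands on N8, and N3 carries C5 with its methyl group and its oxygen. Before any energy can be trusted, a sceptic asks which structures it belongs to. The saddle point, where the reacting atoms form a ring of four atoms, and the minima on both sides were optimised at B3LYP-D3(BJ)/def2-SVP in the gas phase. Every other level here is a single point on those geometries. Two things are open. How high is the barrier? And how far does that number differ from level to level?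

Energies are given in electronic energy at B3LYP-D3(BJ)/def2-SVP in the gas phase, unless something else is named, and a barrier is counted from the separated molecules. The calculation on the optimised structures yields a 46.2 kcal/mol barrier in electronic energy above the separated molecules at B3LYP-D3(BJ)/def2-SVP in the gas phase. Does one number from one level answer the first question for good? To test it, take the next level on those same geometries, which brings a 52.0 kcal/mol barrier in electronic energy above the separated molecules at B3LYP/def2-SVP//B3LYP-D3(BJ)/def2-SVP in the gas phase. A third level on those geometries comes out with a 53.1 kcal/mol barrier in electronic energy above the separated molecules at ωB97M-V/def2-TZVP//B3LYP-D3(BJ)/def2-SVP in the gas phase.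

How large is each shift, measured against the level that produced the geometry? Taking the levels in the same order, in electronic energy in the gas phase, the change from B3LYP-D3(BJ)/def2-SVP to B3LYP/def2-SVP//B3LYP-D3(BJ)/def2-SVP raises the barrier, counted from the separated molecules, by 5.9 kcal/mol. For the third level, in electronic energy in the gas phase, the change from B3LYP-D3(BJ)/def2-SVP to ωB97M-V/def2-TZVP//B3LYP-D3(BJ)/def2-SVP raises the barrier, counted from the separated molecules, by 6.9 kcal/mol.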